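`C[C:2]1=[C:1](c2cccnc2)[CH2:9][C:6](=[O:7])[CH2:5]1`

The bonds C9-C6 and C5-C6 have to break in `C[C:2]1=[C:1](c2cccnc2)[CH2:9][C:6](=[O:7])[CH2:5]1>>C[C:2]([C:1](c1cccnc1)=[CH2:9])=[CH2:5].[C-:6]#[O+:7]`, and both belong to the carbonyl carbon C6. The step drawn here, read from left to right, is a cheletropic loss of carbon monoxide from a cyclic ketone to a diene.

The reactant, `C[C:2]1=[C:1](c2cccnc2)[CH2:9][C:6](=[O:7])[CH2:5]1`, is a ketone with a five-membered carbocyclic ring that also holds one carbon-carbon double bond. The carbonyl carbon C6, double-bonded to O7, stands between two methylene carbons, C9 and C5, and these are joined on their other sides to C1 and C2, the two ends of the double bond. C2 carries a methyl group. C1 carries a pyridyl group, attached through the ring carbon beta to the nitrogen. Two molecules stand on the product side. One is the open-chain diene `[CH2:5]=[C:2](C)[C:1](=[CH2:9])c1cccnc1`, in which C9-C1 rises to a double bond, C2-C5 rises to a double bond, and C1-C2 drops to a single bond. C9 and C5 are terminal methylene carbons there, each with its two hydrogens. The other is carbon monoxide, `[C-:6]#[O+:7]`, made of C6 and O7 alone; the drawing gives C6-O7 as a triple bond, with a formal negative charge on the carbon and a formal positive charge on the oxygen.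

Both levels are run on one set of geometries, from B3LYP-D3(BJ)/def2-SVP; reaction energies are differences between the separate, relaxed molecules of the two sides; the comparison is of electronic energies in the gas phase. The reaction energy of this step is 29.9 kcal/mol at B3LYP/def2-SVP, 32.7 kcal/mol at B3LYP-D3(BJ)/def2-SVP, a shift of +2.8 kcal/mol. Among the 454 steps counted for this class, the shift has its median at +3.7 kcal/mol; +2.7 kcal/mol to +4.2 kcal/mol holds eight of ten; among those counted, this step lies inside that span. With a further step of this class in hand, its reaction energy at B3LYP/def2-SVP plus 3.7 kcal/mol stands for the one at B3LYP-D3(BJ)/def2-SVP, usually to within 1.0 kcal/mol (how far the span above reaches from its median); that margin is on the change of level alone. For this step the rule yields 29.9 kcal/mol plus 3.7 kcal/mol, that is 33.6 kcal/mol, against 32.7 kcal/mol at B3LYP-D3(BJ)/def2-SVP; the difference, 0.9 kcal/mol, is inside the margin.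

How often such an estimate holds was counted on some computed cases of the class; for further cases it may hold less often.

For steps of this kind the more reliable ωB97M-V/def2-TZVP puts the reaction energy about 5 kcal/mol lower than B3LYP-D3(BJ)/def2-SVP does, which would make it about +28 kcal/mol for this step.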